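A: How high is the barrier in this molecule, and what moves?

B: Start with the drawing. `c1([cH:8][n:2](-[c:5]2[c:3]([F:9])ccc[c:10]2[F:7])[c:1]2c(ccc(N3CCN[C@H](C3)C)[cH:4]2)c1=O)C(=O)O` The moving part is N2-C5, the bond from the ring nitrogen of the quinolone to the difluorophenyl ring. The step is the passage of two joined aromatic rings through one plane. Next to the axis, C8 bears a hydrogen, C1 belongs to a fused ring, C10 bears a fluorine and C3 bears a fluorine. Behind the structures and energies stands a neural network potential, OrbMol v2.

A: Before any figures, tell me the blind forecast.

B: The forecaster, shown only the drawing and the motion, put the rings almost perpendicular at the start, where every fluorine contact disappeared and little conjugation was lost, the lone pair on N2 being already committed to the pyridone-like ring and the carbonyl. The electron-poor aryl ring gained almost nothing from overlap, so the forecaster took the twist to lie near a right angle, distorted only a little by the unequal flanks. Driving through the flat form pressed F9 against H8 and, more severely, F7 against H4 and C1, and that peri contact was judged the main cost. The carbon-nitrogen bond, shorter than a biaryl bond, tightened both contacts, while the acidic H8 softened the contact with F9 through some attraction. Splayed exocyclic angles, a bent ring and pyramidalisation at N2 were thought to relieve part of the strain, and the small size of fluorine helped too. The forecaster concluded that the barrier would be substantial, yet too low to give lasting atropisomers, mistakenly treating the axis as stereogenic when the symmetric difluorophenyl ring rules out atropisomers at any barrier.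

A: How high did it come out?

B: The scale is gas-phase electronic energy, from the starting form, where nothing else is named. The path demands a climb of 25.1 kcal/mol in electronic energy to the saddle point, and it carries a barrier of 26.1 kcal/mol in free energy at 298 K, Grimme's treatment of low modes. The path began from one initial conformer. The guess for the barrier in electronic energy, 17.0 kcal/mol, ended up 8.1 kcal/mol too low.

A: How do the end and the start compare?

B: The end lies at 0.1 kcal/mol in electronic energy against the start, which counts as level. In free energy at 298 K, end minus start is -0.3 kcal/mol.

A: What stands behind these energies?

B: The potential mimics ωB97M-V in def2-TZVPD.

A: What does the geometry look like along the path?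

B: At the saddle point C1 faces C10 and C8 faces C3. At the saddle point the torsion C1-N2-C5-C3 comes to 160°. The twist of one ring against the other reads 12° at the saddle, against about 75° at the start and about 80° at the end. For the twist at the start the forecast came to 87°, about 12° too wide.

A: Which contacts are tightest at the top, and what happens at the axis?

B: On the edge where C1 faces C10, the closest contact at the saddle point is H4···F7 at 2.21 Å. On the edge where C8 faces C3, the closest contact at the transition state is H8···F9 at 2.09 Å. N2-C5 keeps the value 1.42 Å from start to end. The angle C8-N2-C5 is 119° at all three points.

A: What about the passage the other way round?

B: The passage with C1 facing C3 was not computed.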